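Read as drawn, `C/[N+:5]([CH2-:3])=[CH:6]/C` is a chain of three heavy atoms with nitrogen at its centre. N5 carries the formal positive charge and a methyl group. C3 is a bare methylene end with the formal negative charge, while C6 is joined to N5 by a double bond and carries a hydrogen and a methyl group. The other reactant, `Cl[C:9]#[CH:1]`, has two carbons joined by a triple bond: C9 bears the chlorine and C1 bears a hydrogen. Each reactant thus offers one substituted carbon and one unsubstituted carbon.

Two orientations are open, and each gives a product with a ring of five atoms. In the substituted carbon at substituted carbon path, drawn as `C/[N+:5]([CH2-:3])=[CH:6]/C.Cl[C:9]#[CH:1]>>C[N:5]1[CH2:3][CH:1]=[C:9](Cl)[C@@H:6]1C`, C6-C9 forms and C3-C1 forms, giving `C[C@H]1C(Cl)=CCN1C`. In the substituted carbon at unsubstituted carbon path, drawn as `C/[N+:5]([CH2-:3])=[CH:6]/C.Cl[C:9]#[CH:1]>>C[N:5]1[CH2:3][C:9](Cl)=[CH:1][C@H:6]1C`, C6-C1 forms and C3-C9 forms, giving `C[C@@H:6]1[CH:1]=[C:9](Cl)[CH2:3][N:5]1C`. The two products differ in where the chlorine-bearing carbon stands: in the former C9 is bonded to the methyl-bearing C6, in the latter to the methylene carbon C3. On both paths C6-N5 drops to a single bond, and the triple bond between C1 and C9 becomes a double bond.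

Which orientation should carry the lower barrier? The forecaster reasoned that the inductive pull of the chlorine on C9 and the push of its lone pairs toward C1 would largely cancel. It judged that the two carbons of the triple bond would differ too little for polarization to choose between them. The forecaster thought that the substituents would have to decide. The methyl group and the chlorine should press on each other at one end of the forming ring as C6 bonds to C9. Each new bond of the other orientation would have one unsubstituted partner, and that diagonal placement should relieve the pressure. The forecaster expected that the substituted carbon at unsubstituted carbon path would have the lower barrier.

For the energies from here on, unless the sentence names something else, read every energy as electronic energy at ωB97M-V/def2-TZVP on geometries from B3LYP-D3(BJ)/def2-SVP in the gas phase and every barrier as measured from the separated molecules. The blind forecast that the substituted carbon at unsubstituted carbon path would have the lower barrier does not hold: the barrier in electronic energy above the separated molecules at ωB97M-V/def2-TZVP//B3LYP-D3(BJ)/def2-SVP in the gas phase on the substituted carbon at substituted carbon path, 0.5 kcal/mol, and that on the substituted carbon at unsubstituted carbon path, 0.6 kcal/mol, are about the same.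

The two saddle points can now be taken bond by bond. For that purpose, the bond orders are of Wiberg's kind, in the IAO basis and the charges are IAO charges, at B3LYP-D3(BJ)/def2-SVP. In both transition states the reacting atoms form a ring of five atoms. On the substituted carbon at substituted carbon path, the new bonds are C6-C9 and C3-C1. C6-C9 stands at 17% of its change in bond order at the transition state of the substituted carbon at substituted carbon path, while C3-C1 stands at 15% of its change in bond order. C6-C9 and C3-C1 are about equally far along at the transition state of the substituted carbon at substituted carbon path. Over the two carbons of the triple bond, this structure shows a charge of -0.14 e on C9 at the transition state of the substituted carbon at substituted carbon path and a charge of -0.28 e on C1.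

The substituted carbon at unsubstituted carbon path has C6-C1 and C3-C9 as its new bonds. C6-C1 stands at 14% of its change in bond order at the transition state of the substituted carbon at unsubstituted carbon path, while C3-C9 stands at 17% of its change in bond order. C3-C9 and C6-C1 are about equally far along at the transition state of the substituted carbon at unsubstituted carbon path. Over the same two carbons, this structure shows a charge of -0.28 e on C1 at the transition state of the substituted carbon at unsubstituted carbon path and a charge of -0.13 e on C9.

Where the two saddle points lie along their paths is the next question. The transition state is early in both paths. At the other end of the chain, the two paths are about the same in the charge on C6 and the charge on C3, all at the transition state.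

The gap between the two barriers can now be stated. The barrier in electronic energy above the separated molecules at ωB97M-V/def2-TZVP//B3LYP-D3(BJ)/def2-SVP in the gas phase of the substituted carbon at unsubstituted carbon path and that of the substituted carbon at substituted carbon path lie 0.1 kcal/mol apart, which counts as about the same. The substituted carbon at substituted carbon path and the substituted carbon at unsubstituted carbon path lie too close to name a winner.

The two products come next. In the calculation, the reaction energy in electronic energy between the separate, relaxed molecules of the two sides at ωB97M-V/def2-TZVP//B3LYP-D3(BJ)/def2-SVP in the gas phase on the substituted carbon at substituted carbon path, -93.7 kcal/mol, and that on the substituted carbon at unsubstituted carbon path, -93.3 kcal/mol, are about the same.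

The same comparison of barriers can be made at the level that supplied the geometries. The barrier in electronic energy above the separated molecules at B3LYP-D3(BJ)/def2-SVP in the gas phase on the substituted carbon at substituted carbon path, -2.0 kcal/mol, and that on the substituted carbon at unsubstituted carbon path, -1.8 kcal/mol, are about the same.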